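What could the forecaster see? It could see the structures, the bonds that change, the level and the medium. It could see no number of the calculation. I start from the same drawing, and I take it one atom at a time.

The step as drawn is `Clc1cccc[c:8]1[S@@+:3]([CH2-:5])[CH2:6][CH3:4]>>Clc1cccc[c:8]1[S:3][CH3:5].[CH2:6]=[CH2:4]`.

The step drawn here, read from left to right, is an alpha',beta elimination of a free sulfonium ylide over five centres, the ylide carbon taking the beta hydrogen, giving an alkene and a sulfide.

I read the left side. S3 carries a positive formal charge and C5 a negative one, and the two atoms are bonded. S3 holds three carbons: C5, C6 of the ethyl group and C8 of the aryl ring. The chlorine stands on the ring carbon next to C8. H4 sits on C4, the outer carbon of the ethyl group.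

Now the right side. H4-C5 forms. H4-C4 breaks. C6-S3 breaks. C4-C6 rises to a double bond. C5 ends as a methyl group on a neutral sulfur, and the two ethyl carbons leave as an alkene. The hydrogen has to travel from C4 to C5, so the atoms S3, C6, C4, H4 and C5 close a ring of five.

That much is drawing. The forecaster reasoned that C5 would be a strong base. It reasoned that the aryl sulfur would be a decent leaving group on C6. The forecaster expected both features to ease the climb. It guessed a single value for the barrier on those grounds. The forecaster pictured C6-S3 as stretched at the saddle point and still unbroken. It expected H4-C5 to stand roughly midway in the transfer. The forecaster concluded that the transition state should be central, because both changes should be partway done.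

I leave the forecast there and turn to the energies. Unless something else is named, barriers are counted from the reactant at its lowest located minimum and given in enthalpy, in the gas phase, at ωB97M-V/def2-TZVP//B3LYP-D3(BJ)/def2-SVP. I take the two ends of the step before the climb between them. The two sides are separated by a reaction energy that comes to -27.2 kcal/mol between the separate, relaxed molecules of the two sides, in enthalpy at ωB97M-V/def2-TZVP//B3LYP-D3(BJ)/def2-SVP in the gas phase.

Now the climb itself, which I follow through the levels one at a time. Level after level on the same structures (the saddle point and the minima on both sides, from B3LYP-D3(BJ)/def2-SVP), the barrier in enthalpy above the reactant at its lowest located minimum in the gas phase reads 10.1 kcal/mol at B3LYP-D3(BJ)/def2-SVP, 15.1 kcal/mol at M06-2X/6-311+G(d,p), 17.4 kcal/mol at M06-2X/def2-TZVP, 18.3 kcal/mol at ωB97X-D/def2-TZVP and 18.7 kcal/mol at ωB97M-V/def2-TZVP. The blind forecast of 24.0 kcal/mol for the barrier in enthalpy above the reactant at its lowest located minimum at ωB97M-V/def2-TZVP//B3LYP-D3(BJ)/def2-SVP in the gas phase lies 5.3 kcal/mol over the calculated value.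

Next I go to the saddle point, and I take the new bond to hydrogen. The finished methyl group has H4-C5 at 1.10 Å at the product end of the path. The optimised saddle point has H4-C5 at 1.69 Å at the transition state. The forecast of 1.40 Å for H4-C5 is 0.29 Å shorter than the calculated value.

Then the bond to sulfur. The path starts with C6-S3 at 1.85 Å at the reactant end of the path. The saddle point has C6-S3 at 2.36 Å at the transition state. The forecast of 2.25 Å for C6-S3 is 0.11 Å shorter than the calculated value and counts as a hit.

One length remains, the old bond to hydrogen. It starts with H4-C4 at 1.10 Å at the reactant end of the path, and the saddle point has H4-C4 at 1.23 Å at the transition state. I set the two bonds to H4 side by side: H4-C4 at the transition state, 1.23 Å, is shorter than H4-C5, 1.69 Å.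

How far has each bond come? Lengths alone leave that open, and I want bond orders. The bond orders are of Wiberg's kind, in the IAO basis and the charges are IAO charges, at B3LYP-D3(BJ)/def2-SVP. The migrating hydrogen shows an H4-C5 bond order of 0.27 at the transition state and an H4-C4 bond order of 0.67. Around the sulfur I find a C6-S3 bond order of 0.40 and a C5-S3 bond order of 1.23. The ethyl carbons share a C4-C6 bond order of 1.28. The bond order of H4-C4 at the transition state, 0.67, is larger than that of C6-S3, 0.40.

Charges come next, each atom beside its own starting value. The sulfur has a charge of 0.75 e on S3 at the reactant end of the path, then a charge of 0.49 e on S3 at the transition state. The carbon taking the hydrogen has a charge of -0.80 e on C5 at the reactant end of the path, then a charge of -0.64 e on C5 at the transition state.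

Now I measure the progress, bond by bond. H4-C5 has covered 28% of the way to its product bond order. H4-C4 has covered 30% of the way to its product bond order. At the transition state, H4-C4 and H4-C5 are about equally far along, and along the path H4-C4 and H4-C5 change together. C6-S3 has covered 54% of the way to its product bond order at the transition state. At the transition state, H4-C5 is less advanced than C6-S3. The whole step has a synchronicity of 0.78 at the transition state, and along the path the bonds change in one stage.

One average is left to place. The three forming and breaking bonds have made 38% of their change in bond order on average at the transition state. The blind forecast that the transition state would be central does not hold: this is an early transition state.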